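`C[C:5](=[O:9])[C:6](C)=[C:4]=N`

Four atoms carry every change in this step: C4, C6, C5 and O9, and at the saddle point they form a ring of four atoms. In the reactant `C[C:5](=[O:9])[C:6](C)=[C:4]=N` three of the links are already there. C6 is joined to C4 by a double bond, C6 is joined to C5 by a single bond, and C5 bears O9 as a carbonyl oxygen. What is missing is a link between O9 and C4.

What has to happen to reach `[H]/N=[C:4]1\[O:9][C:5](C)=[C:6]1C`? The bond C4-O9 forms. The bond C6-C4 drops to a single bond, the bond C5-C6 rises to a double bond, and the bond C5-O9 drops to a single bond. C4 keeps its double bond to nitrogen throughout, and the two methyl groups on C5 and C6 stay where they are. The whole step reads `C[C:5](=[O:9])[C:6](C)=[C:4]=N>>[H]/N=[C:4]1\[O:9][C:5](C)=[C:6]1C`.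

How are the energies of this step counted? The saddle point and the minima on both sides of it were optimised at B3LYP-D3(BJ)/def2-SVP, and every other level is a single point on those geometries. As for the convention, barriers are counted from the minimum at the reactant end of the path; unless something else is named they are given in electronic energy, in the gas phase, at B3LYP-D3(BJ)/def2-SVP.

How high is the climb to the saddle point, and how does the number depend on the level that is asked? For the geometry's own level the calculation gives a 22.5 kcal/mol barrier in electronic energy above the minimum at the reactant end of the path at B3LYP-D3(BJ)/def2-SVP in the gas phase. With the same functional and basis set but the other treatment, the calculation gives a 21.9 kcal/mol barrier in electronic energy above the minimum at the reactant end of the path at B3LYP/def2-SVP//B3LYP-D3(BJ)/def2-SVP in the gas phase. With the other functional and the other basis set, it gives a 25.1 kcal/mol barrier in electronic energy above the minimum at the reactant end of the path at M06-2X/def2-TZVP//B3LYP-D3(BJ)/def2-SVP in the gas phase.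

Where does the product end of the path lie against the reactant end? The calculation gives a reaction energy of 13.5 kcal/mol in electronic energy between the minima at the two ends of the path at B3LYP-D3(BJ)/def2-SVP in the gas phase. Next comes a reaction energy of 12.1 kcal/mol in electronic energy between the minima at the two ends of the path at B3LYP/def2-SVP//B3LYP-D3(BJ)/def2-SVP in the gas phase. The third level yields a reaction energy of 10.6 kcal/mol in electronic energy between the minima at the two ends of the path at M06-2X/def2-TZVP//B3LYP-D3(BJ)/def2-SVP in the gas phase.

How do the barriers stand against that of the geometry's own level? According to the calculation, going from B3LYP-D3(BJ)/def2-SVP to B3LYP/def2-SVP//B3LYP-D3(BJ)/def2-SVP, in electronic energy in the gas phase, moves the barrier, counted from the minimum at the reactant end of the path, by 0.6 kcal/mol, which counts as about the same. According to the same set of calculations, going from B3LYP-D3(BJ)/def2-SVP to M06-2X/def2-TZVP//B3LYP-D3(BJ)/def2-SVP, in electronic energy in the gas phase, raises the barrier, counted from the minimum at the reactant end of the path, by 2.5 kcal/mol.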